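Look at the reacting atoms and read off what sits on them: a vinyl group on a nitrogen, an amino group on the next carbon, and two methyl groups on the carbon beyond that, all in `C=[CH:2][NH:1][C:3](N)=[C:6](C)C>>[H]/[N:1]=[C:3](\N)[C:6](C)(C)[CH:2]=C`. Steps of two public data sets, computed anew, with the same pattern of forming, breaking and order-changing bonds between the same elements make up its class.

Start with the reactant. What is N1? It is a nitrogen with three partners: one hydrogen, the vinyl carbon C2 and the carbon C3. C2 is the inner carbon of the vinyl group: it bears one hydrogen and a double bond to the methylene end. C3 bears N1, the amino group and a double bond to C6. And C6? It holds two methyl groups and has no hydrogen. The molecule is an open chain with no ring as drawn, and its two carbon-carbon double bonds stand on either side of N1.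

Which bonds have to change? Four of them, all among the same four atoms. The N1-C2 bond breaks. The new bond C6-C2 forms. N1-C3 rises to a double bond, and C3-C6 drops to a single bond. At the saddle point, N1, C2, C3 and C6 form a ring of four atoms.

What is new in the product? C6 now bears four carbons: its two methyl groups, C3 and the vinyl group through C2. N1 bears its one hydrogen and a double bond to C3, and C3 keeps the amino group, which gives that carbon two nitrogens.

The geometries come from B3LYP-D3(BJ)/def2-SVP; the barriers, electronic energies in the gas phase, count from the minimum at the reactant end of the path. This step's barrier is 60.2 kcal/mol at B3LYP/def2-SVP and 59.5 kcal/mol at B3LYP-D3(BJ)/def2-SVP: it moves by -0.7 kcal/mol. The 196 steps of its class computed alike show -0.1 kcal/mol in the median for that change, eight of ten between -1.3 kcal/mol and +0.7 kcal/mol: this step lies inside that span. A small median move, -0.1 kcal/mol: what counts on a next step of this class computed alike is the allowance, 1.2 kcal/mol around the barrier at B3LYP/def2-SVP with the median added: it held in eight of ten or more of these steps. On this step itself 60.2 kcal/mol with the median added gives 60.1 kcal/mol, 0.6 kcal/mol from the 59.5 kcal/mol at B3LYP-D3(BJ)/def2-SVP: within that allowance; taken as it is, the barrier at B3LYP/def2-SVP misses that at B3LYP-D3(BJ)/def2-SVP by 0.7 kcal/mol; this step is one of the 196 steps counted.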